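Student: When someone quotes the barrier of this cycloaddition, which number do they mean?

Tutor: Let us start with the two molecules as drawn. The diene `[CH2:4]=[CH:9]/[CH:7]=[CH:2]/F` carries a fluorine on C2, while its other terminus, C4, is a plain methylene end. In the alkene `N#C/[CH:6]=[CH:3]/Cl` the cyano group sits on C6 and the chlorine on C3. Two new bonds appear in the product `N#C[C@H:6]1[C@@H:2](F)[CH:7]=[CH:9][CH2:4][C@@H:3]1Cl`: C4-C3 forms and C2-C6 forms. So the fluorine-bearing carbon ends up next to the cyano-bearing carbon in a six-membered ring. Inside the diene, C4-C9 drops to a single bond, C7-C2 drops to a single bond, and C9-C7 rises to a double bond. In the alkene, C3-C6 drops to a single bond. At the transition state the reacting atoms form a ring of six atoms, and its shape is endo.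

Now to your question, which splits into smaller ones. How high is the saddle point? From where do we count? And what does the choice of method do to the number? We need a convention before any value: unless something else is named, an energy here is an electronic energy at ωB97M-V/def2-TZVP on geometries from B3LYP-D3(BJ)/def2-SVP in the gas phase, and a barrier is counted from the separated molecules.

Under that convention the calculation finds a 20.2 kcal/mol barrier in electronic energy above the separated molecules at ωB97M-V/def2-TZVP//B3LYP-D3(BJ)/def2-SVP in the gas phase.

Next, the starting point of the count. The two partners can meet in a complex on the way to the saddle point, and that complex is a zero of its own. Counting from there, we have a 21.5 kcal/mol barrier in electronic energy above the complex of the two partners at ωB97M-V/def2-TZVP//B3LYP-D3(BJ)/def2-SVP in the gas phase.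

How far apart do the two zeros lie at the method used for the geometries? There, counted from the complex of the two partners the barrier in electronic energy at B3LYP-D3(BJ)/def2-SVP in the gas phase is 3.0 kcal/mol higher than counted from the separated molecules. One caution: in a basis of this size each partner borrows the other's basis functions once the two are close, which lowers the complex and the transition state by a few kcal/mol against the separated molecules (basis-set superposition).

Last, the method. Keep every geometry fixed and change only the way the energy is evaluated: with the saddle point and the minima on both sides kept as optimised at B3LYP-D3(BJ)/def2-SVP, the barrier in electronic energy above the separated molecules in the gas phase comes to 13.9 kcal/mol at B3LYP-D3(BJ)/def2-SVP, 13.5 kcal/mol at B3LYP-D3(BJ)/6-31G(d), 19.3 kcal/mol at M06-2X/def2-TZVP, 18.1 kcal/mol at ωB97X-D/def2-SVP and 20.2 kcal/mol at ωB97M-V/def2-TZVP.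

The shifts can be taken one by one against the geometry's own method. To begin, set against B3LYP-D3(BJ)/def2-SVP, B3LYP-D3(BJ)/6-31G(d)//B3LYP-D3(BJ)/def2-SVP moves the barrier, counted from the separated molecules, by 0.4 kcal/mol, which counts as about the same, both in electronic energy in the gas phase. Then, set against B3LYP-D3(BJ)/def2-SVP, ωB97X-D/def2-SVP//B3LYP-D3(BJ)/def2-SVP raises the barrier, counted from the separated molecules, by 4.2 kcal/mol, both in electronic energy in the gas phase. Finally, set against B3LYP-D3(BJ)/def2-SVP, M06-2X/def2-TZVP//B3LYP-D3(BJ)/def2-SVP raises the barrier, counted from the separated molecules, by 5.4 kcal/mol, both in electronic energy in the gas phase.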